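Let us begin with what the forecaster could see, and what it could not. It had the structures, the bonds that change, the level and the medium in front of it. Every number of the calculation was hidden from it. You start from the same place, with the step as drawn: `CC(=O)[C@@H]1[C@@H](C(F)(F)F)[C@H:6]2[C:5](=O)[O:9][C@@H:4]1[CH:1]=[CH:8]2>>O=[C:5]=[O:9].CC(=O)[C@@H]1[C@@H](C(F)(F)F)[CH:6]=[CH:8][CH:1]=[CH:4]1`. As drawn, from left to right, this step is a retro-Diels-Alder loss of carbon dioxide from the bicyclic adduct of a 2-pyrone and an alkene.

What can you read off the drawing? In the reactant, a bridge of C5 and O9 spans C6 and C4. A second bridge between those two atoms holds C1 and C8, joined by a double bond. A third bridge holds the two ring carbons that bear the acetyl group and the trifluoromethyl group. Two bonds break, C6-C5 and C4-O9, and C5 and O9 leave as carbon dioxide, where O9-C5 rises to a double bond. What stays behind is a six-membered ring: C6-C8 rises to a double bond, C1-C4 rises to a double bond, and C8-C1 drops to a single bond.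

What would somebody with only this drawing expect? The forecaster reasoned that six electrons would move in a cyclic array. It reasoned that the step would be allowed and concerted, and that it need not be synchronous. The forecaster expected the two breaking bonds to differ. The forecaster argued that stretching C6-C5 would let the carbonyl group relax toward the linear fragment. It argued that C6 would gain allylic character with C8. The forecaster thought that the oxygen of C4-O9 would keep its conjugation with the carbonyl, and that this bond would tend to lag. The forecaster expected C6-C5 to be noticeably longer than C4-O9 at the transition state. It judged that the trifluoromethyl and acetyl groups would have only small effects on the barrier. The forecaster thought the six-electron array would keep the transition state near the middle of the path. It concluded with one figure for the barrier, one length for each breaking bond and the word central for the transition state.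

Now open the calculation, and take the energies to begin with. Barriers are counted from the minimum at the reactant end of the path; unless something else is named they are given in electronic energy, in the gas phase, at ωB97M-V/def2-TZVP//B3LYP-D3(BJ)/def2-SVP. Across the whole step, you have a reaction energy of -6.8 kcal/mol in electronic energy between the minima at the two ends of the path at ωB97M-V/def2-TZVP//B3LYP-D3(BJ)/def2-SVP in the gas phase. And how high is the climb? The calculation gives a 39.3 kcal/mol barrier in electronic energy above the minimum at the reactant end of the path at ωB97M-V/def2-TZVP//B3LYP-D3(BJ)/def2-SVP in the gas phase. The blind forecast of 28.0 kcal/mol for the barrier in electronic energy above the minimum at the reactant end of the path at ωB97M-V/def2-TZVP//B3LYP-D3(BJ)/def2-SVP in the gas phase came out 11.3 kcal/mol too low.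

What about the geometry? Take the carbon-carbon bond, with C6-C5 measuring 1.53 Å at the reactant end of the path and C6-C5 measuring 1.79 Å at the transition state. The forecast of 2.25 Å for C6-C5 came out 0.46 Å too long. Turn to the other breaking bond, with C4-O9 measuring 1.44 Å at the reactant end of the path and C4-O9 measuring 2.16 Å at the transition state. The forecast of 2.05 Å for C4-O9 came out 0.11 Å too short, which counts as a hit. The forecast that C6-C5 would be noticeably longer than C4-O9 at the transition state does not hold: C6-C5 is the shorter bond.

The saddle point itself has a single imaginary frequency of 540i cm-1. What moves in that motion? C6-C5 makes up 64% of the stretching of the two breaking bonds in the imaginary mode, and C4-O9 makes up 36% of the stretching of the two breaking bonds in the imaginary mode.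

Lengths are one gauge, and bonding is another. The bond orders are of Wiberg's kind, in the IAO basis and the charges are IAO charges, at B3LYP-D3(BJ)/def2-SVP. In the ring that is taking shape, you find a bond order of 1.25 for C6-C8 at the transition state and a bond order of 1.42 for C1-C4, beside a bond order of 1.46 for C8-C1. Inside the leaving fragment, there is a bond order of 1.49 for O9-C5.

What do the two leaving atoms carry? For the oxygen, you have a charge of -0.34 e on O9 at the reactant end of the path and a charge of -0.44 e on O9 at the transition state. For the carbon, you have a charge of 0.51 e on C5 at the reactant end of the path and a charge of 0.53 e on C5 at the transition state.

So how far along is this saddle point? Look at the two breaking bonds once more. The bond order of C6-C5 at the transition state, 0.59, is larger than that of C4-O9, 0.28. C6-C5 has made 37% of its change in bond order at the transition state, and C4-O9 has made 69% of its change in bond order. The forecast that C4-O9 would lag does not hold: this bond leads. Alongside these figures stands a synchronicity of 0.69 at the transition state. On average the two breaking bonds stand at 53% of their change in bond order at the transition state. The blind forecast that the transition state would be central holds: this is a central transition state.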